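Both reactions are drawn as the addition of one aryl azide, `Cc1ccc(N=[N+]=[N-])cc1`, to a disubstituted alkene. For the trifluoromethoxy member the whole step is `Cc1ccc([N:1]=[N+:2]=[N-:4])cc1.C/[CH:3]=[CH:7]\OC(F)(F)F>>Cc1ccc([N:1]2[N:2]=[N:4][C@@H:3](C)[C@H:7]2OC(F)(F)F)cc1`, and for the formyl member it is `Cc1ccc([N:1]=[N+:2]=[N-:4])cc1.C/[CH:3]=[CH:7]\C=O>>Cc1ccc([N:1]2[N:2]=[N:4][C@H:3](C)[C@@H:7]2C=O)cc1`. The alkene carbon C3 bears a methyl group in both members, and its partner C7 bears the group that is changed: the trifluoromethoxy group in `C/[CH:3]=[CH:7]\OC(F)(F)F`, the formyl group in `C/[CH:3]=[CH:7]\C=O`. Two bonds form, N1-C7 and N4-C3. The varied group stands directly on an atom that gains a bond, joined to C7 through oxygen in one member and through carbon in the other. The aryl-bearing nitrogen N1 is the atom that meets C7, and the terminal nitrogen N4 meets C3.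

From the structures alone, the formyl group would be expected to lower the empty orbital of the alkene and to draw electron density toward itself. The forecaster reasoned that this would make the alkene a good partner for the terminal nitrogen N4. The forecaster judged that oxygen donation in the other alkene would be blunted by the trifluoromethyl group, and that this alkene would lie close to an unactivated one. It expected the group on C7 to add resistance near N1 as well. The forecaster concluded that the formyl member would have the lower barrier, and it guessed the size of the gap between the two.

The level is ωB97M-V/def2-TZVP//B3LYP-D3(BJ)/def2-SVP in the gas phase, the energies are given in electronic energy and a barrier is counted from the separated molecules, unless something else is named. On the direction of the effect, the blind forecast that the formyl member would have the lower barrier holds: the barrier in electronic energy above the separated molecules at ωB97M-V/def2-TZVP//B3LYP-D3(BJ)/def2-SVP in the gas phase for the trifluoromethoxy member, 20.9 kcal/mol, is higher than that for the formyl member, 18.6 kcal/mol. The blind forecast of 4.0 kcal/mol for the gap by which the formyl member would lie below the other, both barriers taken in electronic energy above the separated molecules at ωB97M-V/def2-TZVP//B3LYP-D3(BJ)/def2-SVP in the gas phase, came out 1.7 kcal/mol too large, which counts as a hit. In the calculation, the barrier in electronic energy above the separated molecules at ωB97M-V/def2-TZVP//B3LYP-D3(BJ)/def2-SVP in the gas phase of the trifluoromethoxy member lies 2.3 kcal/mol above that of the formyl member. The barrier in electronic energy above the separated molecules at B3LYP-D3(BJ)/def2-SVP in the gas phase for the trifluoromethoxy member, 14.5 kcal/mol, is higher than that for the formyl member, 13.2 kcal/mol.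

The transition states come next. Bond orders are Wiberg bond orders in the IAO basis and charges are IAO charges, at B3LYP-D3(BJ)/def2-SVP. The transition state is early in both members. The group was changed on C7. The next bond to ask about is N1-C7. The two members are about the same in the N1-C7 distance and the charge on N4, all at the transition state. Then comes the partner bond at the methyl-bearing carbon. N4-C3 at the transition state of the trifluoromethoxy member, 2.07 Å, is longer than that bond at the transition state of the formyl member, 1.98 Å. Inside one alkene the two new bonds can also be set side by side. N1-C7 at the transition state of the formyl member, 2.20 Å, is longer than N4-C3, 1.98 Å, and at the transition state of the formyl member, N1-C7 is less advanced than N4-C3. The second alkene offers the same comparison. N1-C7 at the transition state of the trifluoromethoxy member, 2.18 Å, is longer than N4-C3, 2.07 Å.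

Charges at the reacting atoms come next, beginning at the carbon that bears the changed group. At C7, the charge on C7 at the transition state of the trifluoromethoxy member, 0.06 e, is more positive than that at the transition state of the formyl member, -0.16 e. At C3, the charge on C3 at the transition state of the formyl member, -0.09 e, is more positive than that at the transition state of the trifluoromethoxy member, -0.14 e. On N1, the charge on N1 at the transition state of the trifluoromethoxy member, -0.19 e, is more negative than that at the transition state of the formyl member, -0.16 e.

The product of each member holds a ring of five atoms, closed by N1-C7 and N4-C3. For the whole step, the reaction energy in electronic energy between the separate, relaxed molecules of the two sides at ωB97M-V/def2-TZVP//B3LYP-D3(BJ)/def2-SVP in the gas phase for the trifluoromethoxy member, -33.1 kcal/mol, is lower than that for the formyl member, -28.6 kcal/mol.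

Does the barrier go along with the N4-C3 distance at the transition state?

In this pair the lower barrier in electronic energy above the separated molecules at ωB97M-V/def2-TZVP//B3LYP-D3(BJ)/def2-SVP in the gas phase goes with the shorter N4-C3 distance at the transition state.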